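How high is the barrier when methanol takes part in this step: `[c:3]1([nH]c2Nc3[nH]nc(c3[C@@]3(c2c([nH:4]1)=O)c1c(NC3=O)ccc(F)c1)-c1ccccc1)=[O:2].C[OH:8]>>O=c1c2[C@@]3(c4cc(F)ccc4NC3=O)c3c(-c4ccccc4)n[nH]c3Nc2[nH][c:3]([n:4]1)[OH:2].C[OH:8]`?

What happens here is a proton shift from a nitrogen to the oxygen of the carbonyl group beside it, with methanol carrying the proton.

Start with the structures. In the substrate, N4 carries H4, and N4 is bonded to C3, which carries the carbonyl oxygen O2. In the methanol, O8 carries H8. O2-H8 forms and H4-O8 forms; N4-H4 breaks and H8-O8 breaks. In the product, C3-O2 turns into a single bond and C3-N4 becomes a double bond, so the carbonyl group on that ring carbon has become a hydroxyl group. Methanol gives up one hydrogen and takes up another, so both sides of the reaction hold a methanol.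

What stands around the reacting atoms? The substrate has a six-membered ring with two carbonyl groups and two nitrogens that carry hydrogen. The other ring neighbour of N4 is the second carbonyl carbon, and the other ring neighbour of C3 is the second of those nitrogens. The fluorine and the phenyl group stand on other rings.

At the saddle point, where do H8 and H4 stand between their old and new partners? And how much bonding does each of them keep on either side?

The two bonds that break appear in the reactants with N4-H4 at 1.02 Å at the path's start and an H8-O8 distance of 0.97 Å at the path's start. The saddle point shows O2-H8 measuring 1.32 Å and H4-O8 at 1.09 Å and N4-H4 at 1.48 Å and H8-O8 at 1.14 Å. The two new bonds appear in the products with O2-H8 of length 1.00 Å at the product end of the path and an H4-O8 distance of 0.98 Å at the path's end.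

Bond orders are of Wiberg's kind, by GFN2-xTB. Around H4, the saddle point has a bond order of 0.22 for N4-H4 in the transition state beside a bond order of 0.62 for H4-O8. Around H8, it has a bond order of 0.52 for H8-O8 beside a bond order of 0.31 for O2-H8. What about the two bonds at C3? The same structure has a bond order of 1.38 for C3-N4 and a bond order of 1.36 for C3-O2.

Now for the energy question from the top.

Coordinates and energies come from OrbMol v2, which is a neural network potential. The potential imitates ωB97M-V/def2-TZVPD. A small network taught on like steps at the potential's target DFT level adjusted the electronic energies and left the geometries unchanged. The scale is gas-phase electronic energy, from the complex of the two partners.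

This step has an activation barrier of 20.2 kcal/mol. And where do the two sides stand against each other? The calculation returns an energy change of 13.0 kcal/mol, between the two end minima, where the products lie together as one complex. Just one starting conformer and arrangement of the partners was followed. Electronic energies include no zero-point energy, and a hydrogen moves in this step.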